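First thought on seeing `C[C:8]1(C)[CH:2]=[CH:3][C:6](c2ncco2)=[CH:4][S:7]1>>C[C:8](C)=[CH:2]/[CH:3]=[C:6](/c1ncco1)[CH:4]=[S:7]`: one molecule goes in, one molecule comes out, and nothing arrives from outside. The forecaster pictured the electrons moving around the ring on their own, with no partner to attack anything.

Start with the left side. It is a six-membered ring with one sulfur atom in it and two double bonds. C8 is the saturated ring carbon and carries two methyl groups, S7 sits between C8 and C4, and C6 carries the oxazole ring. One ring double bond joins C2 and C3, and the other joins C6 and C4. On the right side the sulfur ring is gone and the oxazole stays on C6. Comparing the two drawings, S7-C8 breaks. S7-C4 gains double-bond character, and C8-C2 and C3-C6 each rise to a double bond. C2-C3 and C6-C4 each drop to a single bond. C8 ends up as the alkene end of the chain with its two methyl groups, and S7 ends up at the other end, bonded to C4 alone.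

The step drawn here, read from left to right, is a six-electron ring opening of a 2H-thiopyran, in which the bond from sulfur to the saturated ring carbon breaks, to an open-chain thiocarbonyl compound with a cis middle double bond.

The forecaster reasoned that a thiocarbonyl would be a poor, weakly bonded double bond to gain. It reasoned that swapping the closed ring for the open chain should cost energy. The forecaster concluded that the open chain would lie well above the ring. From there it inferred that the transition state would resemble the product and would be late. The long, soft bonds of sulfur should let S7-C8 stretch a long way before the bonding is lost. The forecaster judged that the barrier would come from two things pulling against each other: the ease of a bond shift inside one molecule and the penalty for making a thiocarbonyl.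

Now to the calculation. What follows is electronic energy at ωB97M-V/def2-TZVP on geometries from B3LYP-D3(BJ)/def2-SVP in the gas phase, with each barrier counted from the reactant at its lowest located minimum, wherever nothing else is named. The path runs in one stage, and its saddle point has a single imaginary frequency of 213i cm-1. The climb from the ring to that point comes out as a barrier of 31.6 kcal/mol in electronic energy above the reactant at its lowest located minimum at ωB97M-V/def2-TZVP//B3LYP-D3(BJ)/def2-SVP in the gas phase. The blind forecast of 28.0 kcal/mol for the barrier in electronic energy above the reactant at its lowest located minimum at ωB97M-V/def2-TZVP//B3LYP-D3(BJ)/def2-SVP in the gas phase lies 3.6 kcal/mol under the calculated value. The open chain at the other end of the step carries a reaction energy of 21.2 kcal/mol in electronic energy between the reactant and the product, each at its lowest located minimum at ωB97M-V/def2-TZVP//B3LYP-D3(BJ)/def2-SVP in the gas phase.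

The breaking bond is next. The optimised structures have an S7-C8 distance of 1.87 Å at the reactant end of the path and an S7-C8 distance of 2.72 Å at the transition state. The forecast of 2.45 Å for S7-C8 is 0.27 Å shorter than the calculated value.

By bond order is meant the Wiberg bond order in the IAO basis, by charge the IAO charge, at B3LYP-D3(BJ)/def2-SVP. The two atoms of that bond appear as S7 with a charge of 0.19 e at the reactant end of the path and C8 with a charge of -0.01 e. Next come S7 with a charge of -0.06 e at the transition state and C8 with a charge of 0.14 e.

How far has each bond come at that same point? The bond that breaks has an S7-C8 bond order of 0.23. The chain around it carries an S7-C4 bond order of 1.61, a C8-C2 bond order of 1.48 and a C3-C6 bond order of 1.37. The two ring double bonds of the left side carry a C2-C3 bond order of 1.38 and a C6-C4 bond order of 1.29. S7-C8 stands at 79% of its change in bond order. The blind forecast that the transition state would be late holds: the saddle point is late.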